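The drawing `CCOC[CH:9]=[O+:5][BH3-:7]>>CCOC[CH2:9][O:5][BH2:7]` puts an ethoxymethyl group and one hydrogen on C9, and three hydrogens, H7 among them, on B7.

The step drawn here, read from left to right, is a hydride shift from boron to carbon in the Lewis adduct of a borane and a carbonyl compound.

What is each molecule? On the left, O5 is joined to C9 by a double bond and to B7 by a single bond; O5 carries a positive formal charge and B7 a negative one. On the right stands an uncharged chain: O5 links B7, which bears two hydrogens, to C9, which also bears two hydrogens alongside the ethoxymethyl group.

Which bonds change between these atoms? H7 leaves B7 and passes to C9: the B7-H7 bond breaks and the H7-C9 bond forms. The C9-O5 bond drops to a single bond.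

The structures are the gas-phase ones throughout, and a solvent model is laid on them in single-point calculations; each barrier stands above the reactant at its lowest located minimum; all barriers rest on electronic energies from B3LYP-D3(BJ)/def2-SVP.

This step's barrier stands at 17.3 kcal/mol in a conductor-like polarizable continuum model of acetonitrile and at 17.4 kcal/mol in the SMD (solvation model based on density) continuum model of acetonitrile: the change of model shifts the barrier by +0.1 kcal/mol.

In the class as counted, 257 steps, the shift of the barrier has +0.6 kcal/mol as its median and +0.3 kcal/mol to +0.8 kcal/mol as the span of eight in ten; this step, itself counted, lies below that span.

For a further step that belongs to this class, the barrier in the SMD model of acetonitrile is estimated as the one in the conductor-like model of acetonitrile plus 0.6 kcal/mol; that estimate has a margin of 0.3 kcal/mol, the farthest that the span runs from its median; the margin is on the shift alone, not on how true either model is.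

On the present step 17.3 kcal/mol plus 0.6 kcal/mol comes out at 17.9 kcal/mol, and the calculation in the SMD model of acetonitrile has 17.4 kcal/mol; the gap, 0.5 kcal/mol, lies outside the margin; the barrier in the conductor-like model of acetonitrile, left as it is, lies 0.1 kcal/mol from the value computed in the SMD model of acetonitrile: nearer than the rule's estimate.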